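Start with what is drawn. The reactant `C[CH:9](/[N:7]=C\[C:8](O)=[O:4])[CH3:3]` is an imine whose nitrogen N7 carries an isopropyl group through C9. One methyl carbon of that group is C3, and it bears H3. On the other side of the imine carbon sits a carboxylic acid group, with C8 as its carbon and O4 as its carbonyl oxygen. The products are propene, `C=CC`, and `OC1(O)C=N1`, a ring of three atoms that holds a carbon-nitrogen double bond and a carbon with two hydroxyl groups.

The bookkeeping is short. C3-H3 breaks and O4-H3 forms, so a hydrogen moves from the methyl carbon to the carbonyl oxygen. C9-N7 breaks, which sets the propene free, and C9-C3 rises to a double bond. C8-N7 forms and closes the small ring, while C8-O4 drops to a single bond. At the transition state the reacting atoms form a ring of six atoms.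

What would one expect from these structures alone? The forecaster reasoned that a hydrogen on a plain methyl carbon is not activated for transfer. It thought that the conjugation between imine and carbonyl group would be lost and that the small unsaturated ring would be costly, so the products should lie high in energy. The forecaster concluded that the transition state should be late, with the ring largely closed and propene almost released. The forecaster argued that putting H3 on O4 and loosening C9-N7 would build electron density on N7, so the change in C3-H3 should come before the closure of C8-N7. The forecaster pictured these sequenced motions as a path in two stages. The barrier was expected to be very high.

Now to the calculation, with two conventions set down at the start: the level is B3LYP-D3(BJ)/def2-SVP in the gas phase and the energies are given in electronic energy, unless something else is named; a barrier is counted from the minimum at the reactant end of the path. Also, by bond order is meant the Wiberg bond order in the IAO basis.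

The place to begin is the reactant end of the path, with an eye on the distance from H3 to O4 and on the link between nitrogen and the isopropyl carbon: at 1% of the stretch of the path in which the bonds change the electronic energy at B3LYP-D3(BJ)/def2-SVP in the gas phase is 39.5 kcal/mol above the minimum at the reactant end of the path, with C8-N7 at 2.32 Å (bond order 0.06), O4-H3 at 1.93 Å (0.03), C3-H3 at 1.10 Å (0.92), C9-N7 at 1.85 Å (0.84).

Next, look at the top of the path, and at all four bonds again. There, at 56% of that stretch the energy is 84.7 kcal/mol, with C8-N7 at 2.15 Å (bond order 0.34), O4-H3 at 1.16 Å (0.49), C3-H3 at 1.45 Å (0.35), C9-N7 at 2.48 Å (0.24). Where does the saddle point sit? The transition state lies at 56% of the stretch of the path in which the bonds change. On its position, the blind forecast that the transition state would be late does not hold: judged by how far the bond changes have come, the transition state is central.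

How do the two bonds to H3 behave relative to one another? The computed path shows that along the path C3-H3 and O4-H3 change together. For the ring closure at the saddle point, at the transition state, C3-H3 is further along than C8-N7. Now the sequence along the whole path. The blind forecast that C3-H3 would change before C8-N7 along the path has the numbers leaning in its favour: they put C3-H3 ahead, though not by enough on every measure for a firm call. The forecast that the path would run in two stages does not hold: the path runs in one stage.

That leaves the height. The optimised path has a barrier in electronic energy above the minimum at the reactant end of the path at B3LYP-D3(BJ)/def2-SVP in the gas phase that comes to 84.7 kcal/mol. Single points on the same geometries yield a barrier in electronic energy above the minimum at the reactant end of the path at ωB97M-V/def2-TZVP//B3LYP-D3(BJ)/def2-SVP in the gas phase that comes to 89.0 kcal/mol. As for the number put forward beforehand, the blind forecast of 55.0 kcal/mol for the barrier in electronic energy above the minimum at the reactant end of the path at B3LYP-D3(BJ)/def2-SVP in the gas phase was 29.7 kcal/mol too low.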